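Look at the board with me: `O=S(=O)(c1ccccc1)[N:7]=[N+:1]=[N-:6].C[C:4]#[C:9]Br>>C[c:4]1[n:7](S(=O)(=O)c2ccccc2)[n:1][n:6][c:9]1Br`. The forecaster reasoned that the sulfonyl group on N7 would make the azide electron-poor and would put its electrophilic character on the terminal nitrogen N6. Keep that thought while we name what you are looking at. As drawn, from left to right, this step is a 1,3-dipolar cycloaddition of an azide to an alkyne. Partner A is `[N-:6]=[N+:1]=[N:7]S(=O)(=O)c1ccccc1`, which bears N1, N6 and N7, and partner B is `C[C:4]#[C:9]Br`, which bears C4 and C9. Read the drawing carefully: the sulfonyl group sits on N7, the bromine on C9 and the methyl group on C4. Two bonds form, N7-C4 and N6-C9. The product is a five-membered ring.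

Which contact should come easiest? The forecaster expected N6 to reach for C9, the carbon that carries the polarizable bromine. It reasoned that the lone pair on N7 would be tied up by the sulfonyl group and that N7-C4 would trail. So N6-C9 should be the shorter of the two bonds at the transition state, with N7-C4 clearly longer.

And how high a barrier should you write down? The forecaster judged that a methyl-capped internal alkyne would be a weak partner. It thought that the sulfonyl group would help by lowering the acceptor orbital of the azide and that the bromine would add some polarization. The forecaster concluded that the reaction should be sluggish overall.

Where on the path would the transition state sit? The forecaster pictured a strongly bent azide and a distorting alkyne with both forming bonds still long. It concluded that the transition state should be central.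

Now open the calculation and look at the saddle point. The path has a single stage, and its saddle point carries a single imaginary frequency of 386i cm-1. What about the bond from the terminal nitrogen? The optimised structure has N6-C9 at 2.15 Å at the transition state. The forecast of 2.15 Å for N6-C9 came out exactly right, which counts as a hit. Turn to the sulfonyl-bearing nitrogen, and you find N7-C4 at 2.28 Å. The forecast of 2.35 Å for N7-C4 came out 0.07 Å too long, which counts as a hit. For comparison, the finished ring has N7-C4 at 1.37 Å at the product end of the path and N6-C9 at 1.36 Å.

What does the climb to that saddle point cost? Energies are given in electronic energy at B3LYP-D3(BJ)/def2-TZVP//B3LYP-D3(BJ)/def2-SVP in the gas phase, unless something else is named, and a barrier is counted from the complex of the two partners. Begin with the price of bending the two molecules into shape. The electronic distortion energy of partner A at B3LYP-D3(BJ)/def2-SVP in the gas phase, 20.9 kcal/mol, is larger than that of partner B, 11.0 kcal/mol. Against that bill stands an electronic interaction energy of -16.8 kcal/mol between the two distorted partners at the transition state at B3LYP-D3(BJ)/def2-SVP in the gas phase. Seen from the separated molecules, the calculation arrives at a 15.2 kcal/mol barrier in electronic energy above the separated molecules at B3LYP-D3(BJ)/def2-SVP in the gas phase. Move the starting point to the complex, and you have a 23.8 kcal/mol barrier in electronic energy above the complex of the two partners at B3LYP-D3(BJ)/def2-TZVP//B3LYP-D3(BJ)/def2-SVP in the gas phase. The blind forecast of 24.0 kcal/mol for the barrier in electronic energy above the complex of the two partners at B3LYP-D3(BJ)/def2-TZVP//B3LYP-D3(BJ)/def2-SVP in the gas phase came out 0.2 kcal/mol too high, which counts as a hit. Across the whole path you then have a reaction energy in electronic energy between the minima at the two ends of the path at B3LYP-D3(BJ)/def2-TZVP//B3LYP-D3(BJ)/def2-SVP in the gas phase that comes to -55.7 kcal/mol.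

Which pair of frontier orbitals faces the narrower gap? The gap from the HOMO of partner B to the LUMO of partner A at B3LYP-D3(BJ)/def2-SVP, 4.7 eV, is smaller than the gap from the HOMO of partner A to the LUMO of partner B at B3LYP-D3(BJ)/def2-SVP, 8.1 eV.

That leaves one question: how far along the path does the saddle point stand? By bond order is meant the Wiberg bond order in the IAO basis, by charge the IAO charge, at B3LYP-D3(BJ)/def2-SVP. Look at the electrons now: partner B has given up 0.07 e of charge at the transition state, and partner A has taken up 0.07 e of charge at the transition state. Then look at the forming bonds, where you find N7-C4 with a bond order of 0.23 at the transition state and N6-C9 with a bond order of 0.31. Beside them stand C4-C9 with a bond order of 2.43 and N1-N6 with a bond order of 2.16. On average the two forming bonds stand at 21% of their change in bond order. The blind forecast that the transition state would be central does not hold: this is an early transition state.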